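`C/[CH:4]=[CH:1]/[CH:2]=[CH:3]/CO.c1coc([CH:9]=[O:5])n1`

Let us chalk up the ring of six atoms in which the bonds change at the saddle point: C4, C1, C2, C3, O5 and C9, and the transition state is exo. Here is the step as drawn: `C/[CH:4]=[CH:1]/[CH:2]=[CH:3]/CO.c1coc([CH:9]=[O:5])n1>>C[C@@H:4]1[CH:1]=[CH:2][C@H:3](CO)[O:5][C@H:9]1c1ncco1`. As drawn, from left to right, this step is a hetero-Diels-Alder reaction of a diene with a heterodienophile.

Now we read the two sides. On the left, the chain C4, C1, C2, C3 is the diene, with a methyl group on C4 and a hydroxymethyl group on C3. The partner brings the carbon-oxygen double bond C9-O5, and C9 carries the five-membered ring with its nitrogen and oxygen. On the right, C4-C9 is a new bond, and C3-O5 is a new bond as well. Those are the two bonds that form. C4-C1 drops to a single bond, and so does C2-C3. C1-C2 rises to a double bond, and C9-O5 drops to a single bond.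

So we have two questions for the board. How high is the barrier to this change, and what energy separates the two sides? And how far do those numbers differ from one level to the next?

The saddle point and the minima on both sides are optimised at B3LYP-D3(BJ)/def2-SVP, and each further level is a single point on those geometries. For the start, here the level is B3LYP-D3(BJ)/def2-SVP in the gas phase, energies are told in electronic energy and a barrier is measured from the separated molecules, save where something else is named. The calculation gives an 11.8 kcal/mol barrier at B3LYP-D3(BJ)/def2-SVP in the gas phase, in electronic energy, above the separated molecules. For the two sides, we write down a reaction energy of -27.0 kcal/mol at B3LYP-D3(BJ)/def2-SVP in the gas phase, in electronic energy, between the separate, relaxed molecules of the two sides.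

What does B3LYP/6-31G(d) give? Its entry on the board is a 21.9 kcal/mol barrier at B3LYP/6-31G(d)//B3LYP-D3(BJ)/def2-SVP in the gas phase, in electronic energy, above the separated molecules. Beside it stands a reaction energy of -17.2 kcal/mol at B3LYP/6-31G(d)//B3LYP-D3(BJ)/def2-SVP in the gas phase, in electronic energy, between the separate, relaxed molecules of the two sides. From B3LYP-D3(BJ)/def2-SVP to B3LYP/6-31G(d)//B3LYP-D3(BJ)/def2-SVP the barrier, counted from the separated molecules, rises by 10.1 kcal/mol; both barriers are in electronic energy in the gas phase.

Next we ask M06-2X/6-311+G(d,p). This single point yields a 16.2 kcal/mol barrier at M06-2X/6-311+G(d,p)//B3LYP-D3(BJ)/def2-SVP in the gas phase, in electronic energy, above the separated molecules. For the two sides we note a reaction energy of -31.5 kcal/mol at M06-2X/6-311+G(d,p)//B3LYP-D3(BJ)/def2-SVP in the gas phase, in electronic energy, between the separate, relaxed molecules of the two sides. From B3LYP-D3(BJ)/def2-SVP to M06-2X/6-311+G(d,p)//B3LYP-D3(BJ)/def2-SVP the barrier, counted from the separated molecules, rises by 4.4 kcal/mol; both barriers are in electronic energy in the gas phase.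

Then we turn to ωB97X-D/def2-TZVP. Here the calculation arrives at a 20.5 kcal/mol barrier at ωB97X-D/def2-TZVP//B3LYP-D3(BJ)/def2-SVP in the gas phase, in electronic energy, above the separated molecules. Its partner entry is a reaction energy of -26.5 kcal/mol at ωB97X-D/def2-TZVP//B3LYP-D3(BJ)/def2-SVP in the gas phase, in electronic energy, between the separate, relaxed molecules of the two sides. From B3LYP-D3(BJ)/def2-SVP to ωB97X-D/def2-TZVP//B3LYP-D3(BJ)/def2-SVP the barrier, counted from the separated molecules, rises by 8.7 kcal/mol; both barriers are in electronic energy in the gas phase.

That leaves ωB97M-V/def2-TZVP. We enter a 17.9 kcal/mol barrier at ωB97M-V/def2-TZVP//B3LYP-D3(BJ)/def2-SVP in the gas phase, in electronic energy, above the separated molecules. Alongside goes a reaction energy of -30.2 kcal/mol at ωB97M-V/def2-TZVP//B3LYP-D3(BJ)/def2-SVP in the gas phase, in electronic energy, between the separate, relaxed molecules of the two sides. From B3LYP-D3(BJ)/def2-SVP to ωB97M-V/def2-TZVP//B3LYP-D3(BJ)/def2-SVP the barrier, counted from the separated molecules, rises by 6.1 kcal/mol; both barriers are in electronic energy in the gas phase.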